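The forecaster saw only a drawing and the list of bonds that change, and no number from any calculation. The drawing is `C[CH2:5][C:8]1(C)[CH:3]=[CH:7]1>>C[CH2:5][CH:3]1[CH:7]=[C:8]1C`. Both sides show a three-membered ring holding one double bond. On the left, C8 is the saturated ring corner, carrying a methyl group and an ethyl group through its methylene carbon C5, and the double bond lies between C3 and C7. On the right, C5 is bonded to C3, the methyl group stays on C8, and the double bond lies between C7 and C8. So C5-C3 forms and C8-C5 breaks, while C8-C7 rises to a double bond and C3-C7 drops to a single bond.

The forecaster pictured the ethyl group walking from one ring corner to the next, with the ring staying intact. It reasoned that C5 would have to bridge C8 and C3, sharing one electron pair between the two ring carbons. It argued that the migrating carbon had no lone pair or pi electrons to support such a bridge. The forecaster concluded that the bridge would cost energy, and it guessed a figure for the barrier from that. The forecaster reasoned that reactant and product were isomers of the same type. Alkyl substitution on the double bond was thought to make the product slightly more stable, so the transition state should lie close to the midpoint of the path. The forecaster inferred from this that the two partial bonds to C5 would be close in length and both long. It expected the breaking C8-C5 to be a bit shorter than the forming C5-C3, and it guessed a length for each.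

For the energies, barriers are counted from the minimum at the reactant end of the path; unless something else is named they are given in electronic energy, in the gas phase, at M06-2X/def2-TZVP//B3LYP-D3(BJ)/def2-SVP. The climb comes to an 85.0 kcal/mol barrier in electronic energy above the minimum at the reactant end of the path at M06-2X/def2-TZVP//B3LYP-D3(BJ)/def2-SVP in the gas phase. The blind forecast of 52.0 kcal/mol for the barrier in electronic energy above the minimum at the reactant end of the path at M06-2X/def2-TZVP//B3LYP-D3(BJ)/def2-SVP in the gas phase came out 33.0 kcal/mol too low. The path runs in one stage. The product side comes in with a reaction energy of -4.3 kcal/mol in electronic energy between the minima at the two ends of the path at M06-2X/def2-TZVP//B3LYP-D3(BJ)/def2-SVP in the gas phase.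

Now the two bonds at C5. The path opens with C8-C5 at 1.53 Å at the reactant end of the path. Then comes C8-C5 at 2.37 Å at the transition state. The forecast of 1.96 Å for C8-C5 came out 0.41 Å too short. On the other side of C5 the optimised structure has C5-C3 at 2.38 Å. The forecast of 2.02 Å for C5-C3 came out 0.36 Å too short. C5-C3 at the transition state, 2.38 Å, and C8-C5, 2.37 Å, are about the same. The path ends with C5-C3 at 1.53 Å at the product end of the path.

On the electrons, charges are IAO charges and bond orders are Wiberg bond orders in the IAO basis, at B3LYP-D3(BJ)/def2-SVP. At C5 the two partial bonds carry a bond order of 0.20 for C8-C5 at the transition state and a bond order of 0.19 for C5-C3. The ring bonds carry a bond order of 1.12 for C8-C7 and a bond order of 1.19 for C3-C7. The migrating carbon shows a charge of -0.24 e on C5 at the reactant end of the path and a charge of -0.43 e on C5 at the transition state. The ring corner it leaves shows a charge of 0.05 e on C8 at the reactant end of the path and a charge of 0.17 e on C8 at the transition state. The ring carbon that receives it shows a charge of -0.15 e on C3 at the reactant end of the path and a charge of -0.01 e on C3 at the transition state.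

How far has each bond come? C8-C5 has made 82% of its change in bond order. C5-C3 has made 17% of its change in bond order. At the transition state, C8-C5 is further along than C5-C3, and the path has a synchronicity of 0.35 at the transition state. The two forming and breaking bonds have made 49% of their change in bond order on average at the transition state. The blind forecast that the transition state would be central holds: this is a central transition state.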